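How high is the barrier here? I turn to the drawing. `[RhH2+:4]<-1<-2(<-[CH:3](=[CH2:7]2)[C@H]2CC(C(O)=O)=C[C@H]([C@@H]2NC(=[O:2])C)OC(C)C)(<-[OH:8]C)<-[P:6](c2ccccc2)(c2ccccc2)CC[P:5]1(c1ccccc1)c1ccccc1>>[RhH+:4]<-1(<-[OH:8]C)(<-[P:5](c2ccccc2)(c2ccccc2)CC[P:6]1(c1ccccc1)c1ccccc1)[C@H:3]([C@H]1CC(=C[C@H]([C@@H]1NC(C)=[O:2])OC(C)C)C(O)=O)[CH3:7]` The step is a hydride shift from a cationic rhodium dihydride to the end carbon of a bound alkene. I read the metal first. Rh4 holds H4, a further hydride, and the alkene of C3 and C7 side-on. C3 carries a cyclohexene ring with a carboxylic acid, an isopropoxy group and an acetamide, whose carbonyl oxygen is O2. The hydroxyl hydrogen H8 belongs to an oxygen donor on Rh4. The ligands of Rh4 at the start include bis(diphenylphosphino)ethane and methanol. The neural network potential OrbMol v2 produced both energies and geometries. The complex holds one positive charge overall, and the counterion was left out. The alkene starts lined up with the bond from Rh4 to H4, so no turn is in the barrier. Before the numbers, I set down the forecast.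

The forecaster saw the drawing, the kind of step and a note on the starting form, and no number. The forecaster took the metal for an electron-poor cationic centre that pulled the alkene toward itself, so the moving hydride needed little reorganisation. With the alkene already in place, the forecaster pictured a tight saddle point, H4 passing to the unhindered end carbon C7 while C3 stayed on the metal as a secondary alkyl under its ring. The donors around the metal weakened its bonds, and methanol, a weak ligand, could relax as the geometry changed, which argued for an easy step, though the ring and its amide might add some strain. On the energy of the step, the forecaster weighed the new carbon-hydrogen and metal-alkyl bonds against the lost metal-hydrogen bond and alkene pi bond, and judged the exchange favourable, tempered by a crowded alkyl and an unsaturated metal unless O2 or an agostic contact helped. The saddle point was expected fairly early, yet the forecaster held that the bond from Rh4 to H4 still had to stretch noticeably.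

Now I open the calculation. OrbMol v2 imitates ωB97M-V/def2-TZVPD; a small network taught at that level on similar steps corrected its electronic energies. I take the energies first. Values are gas-phase electronic energy, counted from the first minimum. I find a 5.0 kcal/mol barrier. A single starting conformer underlies the barrier. For the barrier the guess was 7.0 kcal/mol, 2.0 kcal/mol too high. Counted from the start, the final form is 1.1 kcal/mol higher. The guess of -11.0 kcal/mol for end minus start was 12.1 kcal/mol too low. That leaves 3.9 kcal/mol for the reverse step. I keep two caveats beside these energies. Zero-point energy is left out of the electronic energies, while a hydrogen moves in this step. Forms with the ligands rearranged were not computed.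

Then I follow the atoms. C7-H4 forms while Rh4-H4 and Rh4-C7 turn into an agostic contact. I watch the moving hydrogen on the metal. At the transition state Rh4-H4 comes to 1.62 Å; it is 1.57 Å before the step and 1.82 Å after the step. For Rh4-H4 in the transition state the forecast was 1.65 Å, 0.03 Å too long. Now I turn to the end carbon. Before the step Rh4-C7 is 2.27 Å, at the saddle point 2.23 Å, after the step 2.30 Å. The angle Rh4-H4-C7 passes from 71° before the step to about 90° at the transition state and to 97° after the step. The saddle-point length of C7-H4 is left out, as the method fixes it less well. After the step C7-H4 measures 1.20 Å. The drawing leaves it out, but at the end H4 and C7 are still held by Rh4, an agostic contact. In the end form, C3 sits on Rh4 as an alkyl, and I read its bonds next. Rh4-C3 is 2.15 Å at the saddle point and 2.07 Å after the step. C3-C7 moves from 1.37 Å before the step to 1.42 Å in the transition structure and to 1.49 Å after the step. The chelate comes after that. Rh4-P6 passes from 2.38 Å before the step to 2.32 Å at the saddle and to 2.24 Å after the step. At the saddle point Rh4-P5 is 2.32 Å; it is 2.26 Å before the step and 2.37 Å after the step. A last contact remains, away from the metal. H8···O2 is 1.7 Å at all three points.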